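The first thought on seeing `CCC[N-:6]/[N+:3](C)=[N:5]/C.Cl[C:1]#[CH:9]>>CCC[N:6]1[N:3](C)[N:5](C)[CH:9]=[C:1]1Cl` goes to the three nitrogens of the chain on the left, two of which carry formal charges. The step drawn here, read from left to right, is a 1,3-dipolar cycloaddition of an azimine to an alkyne. Partner A is `CCC[N-:6]/[N+:3](C)=[N:5]/C`, which bears N3, N5 and N6, and partner B is `[CH:9]#[C:1]Cl`, which bears C1 and C9. In partner A, N6 carries a formal negative charge and a propyl group, N3 carries a formal positive charge and a methyl group, and N5 carries a methyl group and a double bond to N3. In partner B, a triple bond joins C1, which bears the chlorine, to C9, which bears a hydrogen. Two bonds form, N5-C9 and N6-C1, so the atoms N6, N3, N5, C9 and C1 close a five-membered ring. N5-N3 drops to a single bond, and the triple bond of partner B becomes the ring double bond between C9 and C1.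

The forecaster reasoned that partner A would react with a strong nucleophilic bias and would lead with its anionic end. The forecaster argued that the inductive pull of chlorine should polarise partner B and make C1 the carbon that welcomes an incoming nitrogen. N5 was thought to be the weaker nucleophile, being neutral and imine-like, but this premise is probably mistaken, since N5 and N6 share the negative charge by resonance and are nearly equivalent. The forecaster expected N6-C1 to run ahead at the saddle point and N5-C9 to stay noticeably longer. The forecaster judged that the barrier should be low for an alkyne because partner A looked so rich in electrons and the step looked strongly exothermic. The forecaster concluded that such exothermicity and such long forming bonds would mean an early transition state.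

The geometry comes next. The optimised structure has N5-C9 measuring 2.15 Å at the transition state. The forecast of 2.45 Å for N5-C9 came out 0.30 Å too long. For the second forming bond, the same structure has N6-C1 measuring 2.22 Å. The forecast of 2.20 Å for N6-C1 came out 0.02 Å too short, which counts as a hit. Side by side, N5-C9 at the transition state, 2.15 Å, is shorter than N6-C1, 2.22 Å. The forecast that N6-C1 would run ahead and N5-C9 stay noticeably longer does not hold. The closed ring has N5-C9 measuring 1.40 Å at the product end of the path and N6-C1 measuring 1.44 Å.

How far have these bonds come? The bond orders are of Wiberg's kind, in the IAO basis and the charges are IAO charges, at B3LYP-D3(BJ)/def2-SVP. The forming bonds show N5-C9 with a bond order of 0.33 at the transition state and N6-C1 with a bond order of 0.29. N5-C9 has covered 30% of the way to its product bond order, and N6-C1 has covered 29% of the way to its product bond order. The two forming bonds have made 29% of their change in bond order on average, and the blind forecast that the transition state would be early holds: the transition state is early. Among the bonds already present in the reactants, the structure has N5-N3 with a bond order of 1.30 at the transition state, N6-N3 with a bond order of 1.33 and C9-C1 with a bond order of 2.46. At the transition state, N5-C9 and N6-C1 are about equally far along, with a synchronicity of 0.98 at the transition state. Along the path the bonds change in one stage, and along the path N5-C9 and N6-C1 change together.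

What passes between the two molecules on the way there? Partner A has given up 0.12 e of charge at the transition state, and partner B has taken up 0.12 e of charge at the transition state. On the orbital side, the gap from the HOMO of partner A to the LUMO of partner B at B3LYP-D3(BJ)/def2-SVP, 6.5 eV, is smaller than the gap from the HOMO of partner B to the LUMO of partner A at B3LYP-D3(BJ)/def2-SVP, 6.9 eV.

The energies remain. Unless something else is named, an energy here is an electronic energy at ωB97M-V/def2-TZVP on geometries from B3LYP-D3(BJ)/def2-SVP in the gas phase, and a barrier is counted from the separated molecules. Bending each molecule into its transition-state shape has a price, and the electronic distortion energy of partner A at B3LYP-D3(BJ)/def2-SVP in the gas phase, 15.7 kcal/mol, is larger than that of partner B, 12.4 kcal/mol. Against that price stands an electronic interaction energy of -14.9 kcal/mol between the two distorted partners at the transition state at B3LYP-D3(BJ)/def2-SVP in the gas phase. Over the whole step, the calculation gives a reaction energy of -60.4 kcal/mol in electronic energy between the separate, relaxed molecules of the two sides at ωB97M-V/def2-TZVP//B3LYP-D3(BJ)/def2-SVP in the gas phase. The climb to the transition state appears as a barrier in electronic energy above the separated molecules at B3LYP-D3(BJ)/def2-SVP in the gas phase that comes to 13.3 kcal/mol. Beside it stands a barrier in electronic energy above the separated molecules at ωB97M-V/def2-TZVP//B3LYP-D3(BJ)/def2-SVP in the gas phase that comes to 17.3 kcal/mol. The blind forecast of 11.0 kcal/mol for the barrier in electronic energy above the separated molecules at ωB97M-V/def2-TZVP//B3LYP-D3(BJ)/def2-SVP in the gas phase came out 6.3 kcal/mol too low.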